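`COc1ccccc1[CH2:4][CH2:9][Se@:8](C)=[O:2]`

An aryl ring sits on C4 and a selenoxide selenium sits on C9 in the step as drawn: `COc1ccccc1[CH2:4][CH2:9][Se@:8](C)=[O:2]>>COc1ccccc1[CH:4]=[CH2:9].C[Se:8][OH:2]`. As drawn, from left to right, this step is a selenoxide syn elimination. The left side is one molecule, `COc1ccccc1[CH2:4][CH2:9][Se@:8](C)=[O:2]`, in which a two-carbon chain joins a benzene ring to selenium. A methoxy group stands on the ring carbon next to the one that bears C4. C4 bears H4, the hydrogen that changes partner in this step. Se8 is a stereocentre as drawn: it bears C9, a methyl group and O2, with O2 drawn doubly bonded to it. The right side holds two molecules. The first, `[CH2:9]=[CH:4]c1ccccc1OC`, is the methoxy-bearing ring with a vinyl group in place of the chain; C4 is the vinyl carbon on the ring and C9 the methylene end. The second, `C[Se:8][OH:2]`, is a small molecule with selenium bonded to a methyl group and to O2, and with the former H4 on O2. One bond is new on the product side: H4-O2. Two bonds are gone: H4-C4 and C9-Se8. C4-C9 rises to a double bond. The link between selenium and O2 is drawn double on the left and single on the right, and the selenium on the right bears no stereo mark. The level is B3LYP-D3(BJ)/def2-SVP in the gas phase, for geometries and harmonic frequencies too; in this class one molecule becomes two; the two reaction energies told here are taken between the separate, relaxed molecules of the two sides, as the product side's energy less the reactant side's. The electronic reaction energy of this step, 2.9 kcal/mol, becomes 0.7 kcal/mol with zero-point energy: the correction amounts to -2.2 kcal/mol. Zero-point energy is what vibrations hold even at absolute zero, and the correction is its change from the reactant side to the product side; one molecule ends as two, so some vibrations have turned into free motion, and the product side holds less zero-point energy. Across all classes, over 8,900 computed steps in which one molecule becomes two (none larger than 27 non-hydrogen atoms), the corrections centre on a median of -3.7 kcal/mol, with four in five between -5.0 kcal/mol and -2.4 kcal/mol; for a step whose class is not counted, that gives the rule by the count of molecules: electronic reaction energy less 3.7 kcal/mol, margin 1.3 kcal/mol. -2.3 kcal/mol is the median correction of 158 counted steps of this one class; four in five of them lie from -2.7 kcal/mol to -1.9 kcal/mol; this step lies inside that range. Knowing the class sharpens the estimate: take 2.3 kcal/mol off the electronic reaction energy of a further step to reach the one with zero-point energy, margin 0.4 kcal/mol (how far that range reaches from its median: at least four in five of the counted steps stay within that margin); both margins are on the correction between the two kinds of energy, neither on the level's own error. For this step the estimate by the count of molecules is -0.8 kcal/mol, the computed value 0.7 kcal/mol: 1.5 kcal/mol away, outside the count's margin of 1.3 kcal/mol. By the class's median, 2.9 kcal/mol less 2.3 kcal/mol, the estimate for this step is 0.6 kcal/mol: a gap of 0.1 kcal/mol to the computed 0.7 kcal/mol, inside the class's margin of 0.4 kcal/mol; the nearer estimate is the class's.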